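Seeing `CO[C:3]1=[CH:1][C@@H:7]2[O:11][C:2](=O)[C@H:6]1[C:8](C)=[C:4]2C>>CO[c:3]1[cH:1][cH:7][c:4](C)[c:8](C)[cH:6]1.O=[C:2]=[O:11]`, the forecaster thought that the six-membered carbon ring should become aromatic when carbon dioxide leaves.

As drawn, from left to right, this step is a retro-Diels-Alder loss of carbon dioxide from the bicyclic adduct of a 2-pyrone and an alkyne.

What do the structures show before any energy is asked for? In `CO[C:3]1=[CH:1][C@@H:7]2[O:11][C:2](=O)[C@H:6]1[C:8](C)=[C:4]2C` the carbon ring runs through C3, C1, C7, C4, C8 and C6, and C6 and C7 are its bridgeheads. A two-atom bridge of C2 and O11 links them, with C2 bound to C6 and O11 bound to C7. C2 also carries a carbonyl oxygen. The ring holds the double bonds C3-C1 and C8-C4. A methoxy group stands on C3, and methyl groups stand on C8 and C4. Two bonds break, C6-C2 and C7-O11, and the bridge leaves as `O=C=O`. What stays behind is `COc1ccc(C)c(C)c1`.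

What would pay for the step? The forecaster reasoned that a stable aromatic ring and a very stable linear molecule should both form here. It concluded that the step should be strongly exothermic. A strongly exothermic step should have a transition state that resembles the reactant. So the forecaster judged that the transition state should be early.

How far should the two breaking bonds stretch? The forecaster reasoned that an early transition state should leave both of them only moderately stretched. It guessed a separate length for C6-C2 and for C7-O11.

How high should the barrier be? The forecaster reasoned that the methoxy group and the two methyl groups should donate electrons to the developing ring. It thought that this donation should stabilize that ring. It expected the tight bicyclic skeleton to lower the barrier as well. The forecaster concluded that both effects should bring the barrier down.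

With that, the calculation can speak, and the lengths come up for inspection. What happens to the carbon-carbon bond? The computed path begins with C6-C2 at 1.55 Å at the reactant end of the path and reaches C6-C2 at 1.70 Å at the transition state. The forecast of 2.15 Å for C6-C2 is 0.45 Å longer than the calculated value.

And the carbon-oxygen bond? For this one, the path opens with C7-O11 at 1.47 Å at the reactant end of the path and then has C7-O11 at 1.97 Å at the transition state. The forecast of 2.25 Å for C7-O11 is 0.28 Å longer than the calculated value.

What do bond orders add to these lengths? By bond order is meant the Wiberg bond order in the IAO basis, by charge the IAO charge, at B3LYP-D3(BJ)/def2-SVP. The bond order of C6-C2 at the transition state, 0.71, is larger than that of C7-O11, 0.42. C6-C2 has made 22% of its change in bond order at the transition state, and C7-O11 has made 53% of its change in bond order. On average the two breaking bonds stand at 38% of their change in bond order. The blind forecast that the transition state would be early holds: this is an early transition state. C7-O11 is further along than C6-C2 at the transition state, and the path has a single stage.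

Does the rest of the skeleton take part? Of the ring bonds drawn double, the computed structure shows a bond order of 1.53 for C3-C1 at the transition state and a bond order of 1.67 for C8-C4. The ring bonds to C6 carry a bond order of 1.06 for C6-C3 and a bond order of 1.05 for C6-C8. Those to C7 carry a bond order of 1.23 for C1-C7 and a bond order of 1.13 for C7-C4. Inside the departing bridge stands a bond order of 1.39 for O11-C2.

What do the two ends of the carbon-oxygen bond carry? The oxygen end starts as O11 with a charge of -0.34 e at the reactant end of the path and appears next as O11 with a charge of -0.43 e at the transition state. The carbon end starts as C7 with a charge of 0.07 e at the reactant end of the path and appears next as C7 with a charge of 0.06 e at the transition state.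

That leaves the energy. Barriers are counted from the reactant at its lowest located minimum; unless something else is named they are given in electronic energy, in the gas phase, at PBE0-D3(BJ)/def2-SVP//B3LYP-D3(BJ)/def2-SVP. Over the complete step, the calculation has a -34.6 kcal/mol reaction energy in electronic energy between the separate, relaxed molecules of the two sides at PBE0-D3(BJ)/def2-SVP//B3LYP-D3(BJ)/def2-SVP in the gas phase.

How high is the barrier on the way there? The calculation arrives at a 17.2 kcal/mol barrier in electronic energy above the reactant at its lowest located minimum at PBE0-D3(BJ)/def2-SVP//B3LYP-D3(BJ)/def2-SVP in the gas phase. The blind forecast of 29.0 kcal/mol for the barrier in electronic energy above the reactant at its lowest located minimum at PBE0-D3(BJ)/def2-SVP//B3LYP-D3(BJ)/def2-SVP in the gas phase lies 11.8 kcal/mol over the calculated value.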